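The place to begin is the groups on and next to the reacting atoms, as the drawing has them: `C[N+:2](=[CH2:9])[N-:3]C(=O)c1ccccc1.CS[C:6]#[CH:5]>>CS[C:6]1=[CH:5][CH2:9][N:2](C)[N:3]1C(=O)c1ccccc1`. As drawn, from left to right, this step is a 1,3-dipolar cycloaddition of an azomethine imine to an alkyne.

On the left stand two separate molecules. The azomethine imine is an open chain of C9, N2 and N3, in which C9 is a methylene end, double-bonded to N2. N2 bears a methyl group and a positive formal charge, and it is singly bonded to N3. N3 bears a negative formal charge and a benzoyl group, attached through that group's carbonyl carbon. In the alkyne, C5 and C6 are joined by a triple bond. C5 carries one hydrogen, and C6 carries a methylthio group, attached through sulfur. The two ends of the alkyne therefore differ as drawn.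

On the right stands one molecule, built on a five-membered ring of C5, C6, N3, N2 and C9. Two bonds are new. C9-C5 forms, joining the methylene end to the alkyne carbon with the hydrogen. N3-C6 forms, joining the nitrogen with the benzoyl group to the alkyne carbon with the methylthio group. C9-N2 drops to a single bond, and C5-C6 drops to a double bond, which is the one double bond of the ring. C6 now has sulfur and N3 as its single-bonded neighbours, and C9 has C5 and N2. The formal charges of N2 and N3 are gone, and the product is drawn as a neutral molecule with neutral atoms throughout.

One set of geometries, optimised at B3LYP-D3(BJ)/def2-SVP, serves both levels; electronic energies in the gas phase are used throughout; each reaction energy is taken between the separate, relaxed molecules of the two sides. The reaction energy of this step is -53.5 kcal/mol at M06-2X/def2-TZVP, -57.2 kcal/mol at ωB97M-V/def2-TZVP, a shift of -3.7 kcal/mol. For this class (137 counted steps), the shift has its median at -3.2 kcal/mol; -4.0 kcal/mol to -2.5 kcal/mol holds eight of ten; among those counted, this step lies inside that span. As to a further step of the class, its reaction energy at M06-2X/def2-TZVP less 3.2 kcal/mol stands for the one at ωB97M-V/def2-TZVP, usually to within 0.8 kcal/mol, that span's farthest reach from its median; what the margin covers is the shift's spread among the counted steps, not the error of either level. This step by the rule: -53.5 kcal/mol less 3.2 kcal/mol comes to -56.7 kcal/mol; the value computed at ωB97M-V/def2-TZVP is -57.2 kcal/mol, 0.5 kcal/mol away, inside the margin.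

How often such an estimate holds was counted on some computed cases of the class; for further cases it may hold less often.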